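The forecaster could see the structures and which bonds change; it could see no energy, no length and no charge. Here is the step as drawn: `CC(=O)O[C:8]1=[CH:6][CH2:5][S:4](=O)(=O)[C@H:9]1C>>CC(=O)O/[C:8]([CH:6]=[CH2:5])=[CH:9]/C.O=[S:4]=O`. The step drawn here, read from left to right, is a cheletropic loss of sulfur dioxide from a 3-sulfolene to a diene.

What can anyone read from the drawing? The ring has five atoms: S4, C5, C6, C8 and C9. S4 carries two oxygens, C5 is a methylene carbon, C8 bears the acetoxy group and C9 bears a methyl group. The ring double bond lies between C6 and C8. C5-S4 and C9-S4 break, and the sulfur leaves with its two oxygens.

What should a reader without numbers make of that? The forecaster reasoned that two carbon-sulfur bonds must break at a sulfur that is already heavily oxidized. It argued that the growing conjugation would give small help until fairly late. It thought that the methyl on C9 would help that carbon carry radical-like character, and that the acetoxy group on C8 would extend the conjugation of the forming diene. The forecaster judged that both groups would lower the barrier somewhat. The forecaster expected the two bonds to stretch unequally. It reasoned that C9-S4 at the more substituted carbon would be the further advanced, since breaking it would spread electron density onto C9 and, it mistakenly supposed, the methyl would stabilize that density; a methyl is a donor, which stabilizes a radical or a positive charge rather than added electron density. On the forecaster's reasoning, C5-S4 at the methylene carbon should lag, with the greater stretch expected at C9-S4. The forecaster judged that appreciably stretched bonds and a partly formed diene would place the transition state roughly midway along the path.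

How high is the climb? Its terms have to be fixed first: unless something else is named, an energy here is a free energy (low modes after Grimme, 1 M) at ωB97M-V/def2-TZVP on geometries from B3LYP-D3(BJ)/def2-SVP in the gas phase, and a barrier is counted from the minimum at the reactant end of the path. The barrier in free energy (low modes after Grimme, 1 M) above the minimum at the reactant end of the path in the gas phase, always with the saddle point and the minima on both sides as optimised at B3LYP-D3(BJ)/def2-SVP, comes to 19.3 kcal/mol at B3LYP-D3(BJ)/def2-SVP, 24.4 kcal/mol at B3LYP-D3(BJ)/def2-TZVP, 32.6 kcal/mol at PBE0-D3(BJ)/def2-TZVP, 34.1 kcal/mol at ωB97X-D/def2-TZVP and 34.4 kcal/mol at ωB97M-V/def2-TZVP. The blind forecast of 32.0 kcal/mol for the barrier in free energy (low modes after Grimme, 1 M) above the minimum at the reactant end of the path at ωB97M-V/def2-TZVP//B3LYP-D3(BJ)/def2-SVP in the gas phase lies 2.4 kcal/mol under the calculated value.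

What separates the two ends of the step? The path carries a 12.0 kcal/mol reaction energy in free energy (low modes after Grimme, 1 M) between the minima at the two ends of the path at ωB97M-V/def2-TZVP//B3LYP-D3(BJ)/def2-SVP in the gas phase. Does a continuum medium move the climb? Going from the gas phase to the SMD (solvation model based on density) continuum model of acetonitrile at B3LYP-D3(BJ)/def2-SVP, in electronic energy, moves the barrier, counted from the reactant at its lowest located minimum, by 0.9 kcal/mol, which counts as about the same.

Geometry is the next thing to ask about: how far does each carbon-sulfur bond stretch? At the methylene carbon the calculation goes from C5-S4 at 1.84 Å at the reactant end of the path to C5-S4 at 2.49 Å at the transition state. The forecast of 2.30 Å for C5-S4 is 0.19 Å shorter than the calculated value. The bond to the methyl-bearing carbon goes from C9-S4 at 1.86 Å at the reactant end of the path to C9-S4 at 2.22 Å at the transition state. The forecast of 2.50 Å for C9-S4 is 0.28 Å longer than the calculated value.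

Is this structure a genuine saddle point, and which motion does it describe? It carries a single imaginary frequency of 277i cm-1. C5-S4 makes up 52% of the stretching of the two breaking bonds in the imaginary mode, and C9-S4 makes up 48% of the stretching of the two breaking bonds in the imaginary mode.

Distances leave open how much bonding survives, so a second measure is needed. By bond order is meant the Wiberg bond order in the IAO basis, by charge the IAO charge, at B3LYP-D3(BJ)/def2-SVP. For the two breaking bonds the calculation has a bond order of 0.26 for C5-S4 at the transition state and a bond order of 0.39 for C9-S4. The three carbon-carbon bonds of the chain stand at a bond order of 1.45 for C5-C6, a bond order of 1.27 for C8-C9 and a bond order of 1.43 for C6-C8. What happens on the sulfur? It goes from a charge of 1.90 e on S4 at the reactant end of the path to a charge of 1.48 e on S4 at the transition state.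

How far have the breaking bonds come? C5-S4 has covered 65% of the way to its product bond order, and C9-S4 has covered 49% of the way to its product bond order. The forecast that C9-S4 would lead does not hold: C5-S4 is the more stretched and the further advanced. On average the two breaking bonds stand at 57% of their change in bond order. How even is the change? The calculation assigns a synchronicity of 0.86 at the transition state. What of the path as a whole? Along the path the bonds change in one stage. Where, then, does the structure stand along that path? The blind forecast that the transition state would be central holds: this is a central transition state.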